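`c1(C)ccc(S([N:1]2[CH2:6][CH2:4][N:7]([CH2:5][CH2:3]2)[c:8]2ccc(c[cH:2]2)Cl)(=O)=O)cc1`

A: A sulfonyl group sits on N1, its sulfur carrying a benzene ring with a methyl group across from that sulfur, and a benzene ring sits on N7 through C8, with a chlorine across from C8. Here both stand on their ring: `c1(C)ccc(S([N:1]2[CH2:6][CH2:4][N:7]([CH2:5][CH2:3]2)[c:8]2ccc(c[cH:2]2)Cl)(=O)=O)cc1`

B: And what moves?

A: What happens here is a piperazine ring leaving its chair.

B: Which atoms take part?

A: The ring runs C6-C4-N7-C5-C3-N1, and the bond N1-C6 closes it. The two nitrogens face each other across the ring, and each carries one of those groups.

B: The drawing leaves plenty open. Where does C8 stand on N7, what shape does the ring reach, how does N7 respond, and how much energy does the motion take?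

A: Behind geometries and energies stands OrbMol v2, which is a neural network potential. In the chair, C8 on N7 is equatorial. A chair lies at the start and a twist-boat at the end.

B: What happens around N7 along the way?

A: The total of the bond angles around N7 is about 345° in the chair, 344° in the transition structure and about 360° in the twist-boat.

B: And how far does the chlorophenyl ring turn about its bond to N7?

A: At the transition state the departure from flat about N7-C8 comes to about 55°.

B: What reference lies behind these geometries?

A: The potential imitates ωB97M-V in def2-TZVPD.

B: Then what does the climb cost?

A: The scale is gas-phase electronic energy, from the first minimum. The ring crosses a barrier of 10.4 kcal/mol. The barrier belongs to one starting conformer.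

B: And how do the two minima compare?

A: The second minimum sits 1.6 kcal/mol above the first. The twist-boat sits behind a return barrier of 8.8 kcal/mol.

B: What about the remaining paths?

A: Other ways out of this chair, and the other chair, were not computed.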